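Drawn out for my notes: `[H]/[N:5]=[C:11](\C)N.C[CH2:3][CH:6]=O>>C[C@:11](N)([NH:5][CH:6]=O)[CH2:3]C` is the first reaction, and `C[CH3:12].O[C:8]1=[C:13]=[CH:7]1>>C[CH2:12][CH:8](O)[C:13]#[CH:7]` is the second reaction.

Atoms of the first reaction, then. N5 is the imine nitrogen of the amidine: it carries one hydrogen and a double bond to C11. C11 is the amidine carbon, and besides N5 it bears a methyl group and an amino group. The other partner is propanal. C6 is its aldehyde carbon, with the oxygen and one hydrogen on it. C3 is the methylene carbon right next to C6, and it carries the chain's methyl group.

Now the atoms of the second reaction. Ethane supplies C12 and H12: C12 is one of its carbons, and H12 is one of the hydrogens on that carbon. The other partner is a three-membered ring of carbons with a hydroxyl group on it. C8 is the ring carbon that bears the hydroxyl group. C13 sits between C8 and C7, has a double bond to each of them and carries no hydrogen. C7 is the ring carbon with one hydrogen, and a single bond joins it back to C8.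

Next, what changes in the first reaction. C3-C11 forms and C6-N5 forms, C3-C6 breaks, and C11-N5 drops to a single bond. These four bonds run around the atoms C3, C6, N5 and C11, and at the transition state those reacting atoms form a ring of four atoms. Follow the groups: C3 with its methyl group is an ethyl group, which starts on C6 and ends on C11. C6 with its oxygen and hydrogen is a formyl group, which ends on N5. The carbon-oxygen double bond at C6 is drawn on both sides. What is new at the end is a formamide unit on N5 and a carbon, C11, with four different groups on it: methyl, amino, the ethyl group through C3, and the formamide nitrogen N5. The drawing gives C11 a definite configuration.

Then the changes in the second reaction. H12-C8 forms, C12-C8 forms, C12-H12 breaks, C8-C7 breaks, C8-C13 drops to a single bond, and C7-C13 rises to a triple bond. Both ends of the ethane carbon-hydrogen bond land on C8: H12 and C12 are bonded to it at the end. The three-membered ring is gone, opened at C8-C7. What is new is an open chain. C8 now bears the hydroxyl group, the former H12, an ethyl group through C12, and C13. C13 and C7 make up a terminal alkyne, and the drawing gives C8 no configuration.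

Comparing the drawings: two bonds form in each reaction, and in each a carbon that started with a double bond ends with four single bonds to four different groups. Both products are open chains. The differences are plain too. One bond breaks in the first reaction and two break in the second. The first reaction's changing bonds link carbon to carbon and carbon to nitrogen, and it starts with no ring at all. The second reaction's changing bonds hold carbon and hydrogen alone, and its hydroxyl oxygen stands on none of them.

Held side by side, in the second reaction a hydrogen is among the atoms whose bonds form or break, in the first reaction none is; both start from two molecules and end as one; the two are paired because their electronic barriers lie within 5.0 kcal/mol, their heavy atoms within three, they share no molecule and are not of one class.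

In the first drawing the hydrogen on N5 stays on N5, and the hydrogen on C6 stays on C6. In the second drawing H12 starts on C12 and ends on C8, while the hydrogen on C7 stays on C7.

The level is ωB97M-V/def2-TZVP on geometries from B3LYP-D3(BJ)/def2-SVP in the gas phase throughout; each barrier is counted from the separated molecules. A frequency calculation at B3LYP-D3(BJ)/def2-SVP gives the zero-point and thermal terms; the temperature is 298.15 K.

From electronic energy to free energy, the first reaction's barrier in kcal/mol reads 59.9 (electronic energy), 61.0 (zero-point energy added), 59.9 (enthalpy), 74.4 (free energy, harmonic, 1 atm), 72.5 (free energy, low modes after Grimme, 1 M).

The second reaction's barrier in kcal/mol: electronic energy 56.6; with zero-point energy 56.0; enthalpy 55.2; free energy (harmonic, 1 atm) 66.3; free energy (low modes after Grimme, 1 M) 64.6.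

At 298.15 K a move of the standard state from 1 atm to 1 M takes 1.9 kcal/mol (RT ln 24.46) off both free-energy barriers: two molecules become one saddle point in each reaction. What is left of the last step once the standard state is set aside, 0.0 in the first reaction and +0.2 kcal/mol in the second, is the low modes' treatment after Grimme.

The first reaction's barrier is the higher in both: by 3.3 kcal/mol in electronic energy and by 7.9 kcal/mol in free energy (low modes after Grimme, 1 M), a gap wider by 4.6 kcal/mol. Zero-point energy gives +1.7, the step to enthalpy -0.3, the step to free energy +3.4 and the last step -0.2 kcal/mol to the first reaction's barrier less the second's; a plus raises the first reaction's barrier against the second's. The largest of the four parts is that of the step to free energy; that step leads in 42 of every 100 pairs of this kind (a hydrogen at the changing bonds in one reaction alone; both from two molecules to one) chosen as this one is, computed alike, in which one step leads at all. From enthalpy to free energy (harmonic, 1 atm) the first reaction's barrier shifts by +14.5 and the second reaction's by +11.1 kcal/mol; 3.4 kcal/mol lies between the two steps, and the higher one is the first reaction's. The first reaction's step from enthalpy to free energy (harmonic, 1 atm), +14.5 kcal/mol, by its parts: +10.8 from translation, +5.9 from rotation, -2.2 kcal/mol from vibrations. The second reaction: translation +10.4, rotation +3.8, vibrations -3.1 kcal/mol: together the step of +11.1 kcal/mol from enthalpy to free energy (harmonic, 1 atm). 2.5 kcal/mol from the motion of whole molecules (translation and rotation) and, the same way, 0.9 kcal/mol from the vibrations make up the gap between the two steps; in 82 of 100 pairs of this kind in which this step leads the larger of the two differences comes from the motion of whole molecules. The zero-point step is the lower where a hydrogen is among the atoms whose bonds form or break, as in 67 of 100 pairs of this kind; here every pair of the kind is counted, whichever step leads, and only the two zero-point steps are compared.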